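In `C[N-:1][N+:4]#[C:2]C(F)(F)F.C[CH:3]=[CH2:8]>>C[N:1]1[N:4]=[C:2](C(F)(F)F)[C@@H:3](C)[CH2:8]1`, two bonds have to be made, C2-C3 and N1-C8, and none has to be broken outright: C2-N4 and C3-C8 each give up one bond of a multiple bond.

As drawn, from left to right, this step is a 1,3-dipolar cycloaddition of a nitrile imine to an alkene.

What does the first molecule bring? The nitrile imine `C[N-:1][N+:4]#[C:2]C(F)(F)F` offers a chain of three reacting atoms: N1, N4 and C2. N1 bears a methyl group and the formal negative charge. N4 bears the formal positive charge and has no substituent beyond its two neighbours in the chain. C2 bears the trifluoromethyl group and is joined to N4 by a triple bond.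

And the second? The alkene `[CH2:8]=[CH:3]C` is propene, and it offers C3 and C8, joined by a double bond. C3 bears a methyl group and one hydrogen. C8 is the methylene end, with two hydrogens.

Which end meets which? C2, the carbon with the trifluoromethyl group, bonds to C3, the alkene carbon with the methyl group. N1 bonds to the methylene end, C8. At the saddle point the reacting atoms form a ring of five atoms.

What becomes of the multiple bonds? C3-C8 drops to a single bond. C2-N4 goes from a triple bond to a double bond.

What is new in the product `C[C@H:3]1[CH2:8][N:1](C)[N:4]=[C:2]1C(F)(F)F`? A five-membered ring now joins N1, N4, C2, C3 and C8, and the formal charges are gone. C3 has become a stereocentre, and C8 now bears N1.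

Counted from the separated molecules: electronic energies, gas phase, geometries from B3LYP-D3(BJ)/def2-SVP throughout. +3.4 kcal/mol: by so much this step's barrier moves from B3LYP-D3(BJ)/def2-SVP, 2.7 kcal/mol, to B3LYP-D3(BJ)/def2-TZVP, 6.1 kcal/mol. Over 173 steps of the class, computed alike, that change has a median of +2.6 kcal/mol; its middle eight tenths run from +2.1 kcal/mol to +3.9 kcal/mol: this step lies inside that span. A next step of this class computed alike: its barrier at B3LYP-D3(BJ)/def2-SVP plus the class's median, give or take 1.3 kcal/mol, is what to expect at B3LYP-D3(BJ)/def2-TZVP: it held in eight of ten or more of these steps. This step's own sum, 5.3 kcal/mol, misses its barrier at B3LYP-D3(BJ)/def2-TZVP by 0.8 kcal/mol: within the allowance; with nothing added the two barriers lie 3.4 kcal/mol apart; this step is one of the 173 steps counted.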